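`CC[C:6](=[CH2:9])[CH:8]=[O:1].C1[CH:7]=[CH:3]1>>CC[C:6]1=[CH:8][O:1][C@H:3]2C[C@H:7]2[CH2:9]1`

`Cl[C:6](=[CH2:9])[CH:8]=[O:1].C1[CH:7]=[CH:3]1>>Cl[C:6]1=[CH:8][O:1][C@H:3]2C[C@H:7]2[CH2:9]1`

Each of the two reactions drawn here, read from left to right, is a hetero-Diels-Alder reaction of a heterodiene with an alkene.

The single change between the two structures is the group on C6: the ethyl member carries an ethyl group there, the chloro member a chlorine atom. In both members, the heterodiene is an aldehyde with C8 as its carbonyl carbon, bonded to O1, and C6 joined to a terminal methylene carbon, C9. The alkene is cyclopropene, with its double bond between C7 and C3. Two bonds form: C9-C7 and O1-C3. C9-C6 drops to a single bond, C8-O1 drops to a single bond, C7-C3 drops to a single bond, and C6-C8 rises to a double bond. C6 itself takes on no new partner; it stands next to C9, an atom of a new bond. Each product is a six-membered ring of C6, C8, O1, C3, C7 and C9, fused to the three-membered ring at C3 and C7, with the ethyl or chlorine group still on C6.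

No structure is optimised anew in the solvent model: the geometries are the gas-phase ones; a gap is called only where it is larger than 1.0 kcal/mol; the two barriers have one kind of zero: the separated molecules; the kind of energy and the level stay the same throughout: electronic energy, at B3LYP-D3(BJ)/def2-SVP. The barriers in the gas phase are 8.3 kcal/mol for the ethyl member and 4.6 kcal/mol for the chloro member; the gap is 3.7 kcal/mol, and the lower barrier is the chloro member's. In a conductor-like polarizable continuum model of acetonitrile, the ethyl member has a barrier of 9.2 kcal/mol and the chloro member one of 4.9 kcal/mol, a gap of 4.3 kcal/mol with the chloro member as the lower. Between the gas phase and the conductor-like model of acetonitrile the two barriers move by +0.9 kcal/mol (the ethyl member) and +0.3 kcal/mol (the chloro member); the chloro member's barrier less the ethyl member's makes a gap of -3.7 kcal/mol before the change and of -4.3 kcal/mol after, a move of 0.6 kcal/mol. Taking the counted pairs of the class together, 110 pairs of 138 reactions, by size, the median move is 1.0 kcal/mol for a barrier and 0.5 kcal/mol for a gap, and eight gaps of ten move by 1.3 kcal/mol or less; of the 65 pairs whose gap is called in the gas phase, the order is kept in the conductor-like model of acetonitrile by 63, turned round by none and too close to call for 2; this pair is one of those counted. If a further pair of this class is in question, take the gap in the gas phase as the estimate of the gap in the conductor-like model of acetonitrile, usually to within 1.3 kcal/mol; the barriers themselves move at least twice as far: 1.0 kcal/mol in the median against 0.5 kcal/mol; these numbers leave aside how near the continuum model comes to the truth. Worked on this pair: a move of 0.6 kcal/mol, within the 1.3 kcal/mol that eight of ten keep; and the order stands: the lower barrier is the chloro member's in the gas phase and in the conductor-like model of acetonitrile.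

How often such an estimate holds was counted on some computed cases of the class; for further cases it may hold less often.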